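Which groups sit on or next to the reacting atoms? An aldehyde with a vinyl group on its carbonyl carbon meets an alkene that bears an amino group: `C=[CH:2][CH:6]=O.N[CH:3]=[CH2:1]>>C=[CH:2][CH:3](N)[CH2:1][CH:6]=O`. This step is classed by the bonds that change in it: two carbon-carbon bonds form, a carbon-carbon bond breaks and a carbon-carbon double bond becomes a single bond; the other members are steps that start from two molecules, taken from a public data set and computed anew, that share this pattern. Of a structure only the changing bonds, and which of them have an atom in common, decide on membership; 10 non-hydrogen atoms is the largest member's size.

What is each molecule? One is propenal. Its carbonyl carbon C6 carries the oxygen by a double bond and one hydrogen, and a single bond joins it to C2. C2 carries one hydrogen and is double-bonded to a methylene end. The other molecule is aminoethene. C3 carries the amino group and one hydrogen, and it is double-bonded to C1, a methylene end.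

What stands on the four reacting atoms? All four are carbon. C6 bears the oxygen and C3 bears the nitrogen. C1 bears two hydrogens, and C2 bears one hydrogen and the methylene end.

Which bonds change, and between which atoms? C3-C2 forms. C1-C6 forms. C6-C2 breaks. C3-C1 drops to a single bond. At the saddle point, C1, C3, C2 and C6 form a ring of four reacting atoms.

What is new in the product? C3 now bears the amino group, one hydrogen, C1 and the vinyl carbon C2. C1 is a methylene group whose other neighbour is the aldehyde carbon C6.

The two barriers are taken from the separated molecules; one level serves throughout, B3LYP-D3(BJ)/def2-SVP, for geometries and harmonic frequencies too; free energies are for ideal gases at 1 atm each, 298.15 K; in this class two molecules meet at the saddle point. A Gibbs free energy of activation adds to the electronic barrier the changes in zero-point energy, thermal enthalpy and, times minus the temperature, entropy. In free energy the barrier of this step reads 59.4 kcal/mol, in electronic energy 45.6 kcal/mol: they differ by the correction, +13.8 kcal/mol. The entropy term alone comes to +13.6 kcal/mol: at the saddle point two molecules move as one unit, and free motion has turned into vibration. 186 of this class's steps give a median correction of +13.8 kcal/mol; their middle four fifths span +12.2 kcal/mol to +15.2 kcal/mol; the step told here lies inside that range. To estimate a further step of this class, add 13.8 kcal/mol to its electronic barrier and expect to be within 1.6 kcal/mol, as for at least four in five counted steps. Here: 59.4 kcal/mol by the sum, 59.4 kcal/mol by the calculation: 0.0 kcal/mol apart, inside the margin.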